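`[CH2:5]=[S+:9][O-:7].C[C:2](C)=[CH:3]c1cccnc1>>C[C:2]1(C)[O:7][S:9][CH2:5][C@@H:3]1c1cccnc1`

`[CH2:5]=[S+:9][O-:7].C[C:2](C)=[CH:3]C(F)(F)F>>C[C:2]1(C)[O:7][S:9][CH2:5][C@@H:3]1C(F)(F)F`

The pair shown is made of two reactions of a single class: from left to right as drawn, a 1,3-dipolar cycloaddition of a sulfine (a thiocarbonyl oxide) to an alkene each time.

The single change between the two structures is the group on C3: the 3-pyridyl member carries a 3-pyridyl group there, bonded through a ring carbon, and the trifluoromethyl member carries a trifluoromethyl group, bonded through its carbon. On the left-hand side of each reaction stand two molecules. One is the sulfine, in which C5 is doubly bonded to S9, S9 bears a formal positive charge, and O7, singly bonded to S9, bears a formal negative charge. The other is an alkene with a double bond C3-C2, two methyl groups on C2, and one hydrogen and the changed group on C3. On the right-hand side stands one molecule, an uncharged five-membered ring running C2, O7, S9, C5, C3 and back to C2. Its new bonds are C5-C3 and O7-C2. C5-S9 drops to a single bond, and C3-C2 drops to a single bond. In both members the changed group stands directly on C3 on each side: on the left-hand side on an alkene carbon, on the right-hand side on a ring carbon that carries the new bond to C5 and is next to the new carbon-oxygen bond at C2.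

Lower means more negative or less positive, and a lower member is named only where the two differ by more than 1.0 kcal/mol; the level B3LYP-D3(BJ)/def2-SVP and electronic energy are common to the four reaction energies; in the solvent model no structure is relaxed again: reactants and products stand as optimised in the gas phase; a reaction energy is, for both members, the difference between the separate, relaxed molecules of the two sides, left-hand side subtracted from right-hand side. In the gas phase, -46.4 kcal/mol is computed as the reaction energy of the 3-pyridyl member, -48.2 kcal/mol as that of the trifluoromethyl member; the difference comes to 1.8 kcal/mol, and the lower value belongs to the trifluoromethyl member. Taken in a conductor-like polarizable continuum model of toluene, the reaction energy is -44.8 kcal/mol in the 3-pyridyl member's case and -46.4 kcal/mol in the trifluoromethyl member's: a difference of 1.6 kcal/mol, and the trifluoromethyl member lies lower. The difference, the trifluoromethyl member's reaction energy less the 3-pyridyl member's, is what a formal exchange would cost or give: the trifluoromethyl member's reaction forwards together with the 3-pyridyl member's backwards. The 3-pyridyl member's reaction energy shifts by +1.6 kcal/mol between the gas phase and the conductor-like model of toluene; the trifluoromethyl member's shifts by +1.8 kcal/mol; that takes the difference from -1.8 kcal/mol to -1.6 kcal/mol: a change of 0.2 kcal/mol. For 480 pairs from 376 reactions of the class, 0.3 kcal/mol is the median size of a difference's change, 1.8 kcal/mol that of a reaction energy's shift; in eight pairs out of ten the change is 0.5 kcal/mol or less; a lower member is named in the gas phase in 374 pairs; in the conductor-like model of toluene that member stays lower in 364, gives way in none, and the call is too close in 10; that count includes this pair. If the pair is a new one of this class, take the difference in the conductor-like model of toluene to be its value in the gas phase: within 0.5 kcal/mol of that value eight times out of ten; the ranking is kept in 364 of 374 ranked pairs; the 0.3 kcal/mol of a difference compares with 1.8 kcal/mol for a reaction energy on its own: at least double; agreement between the two settings is counted; the accuracy of the continuum model is a separate matter. This pair: a change of 0.2 kcal/mol in the difference, within the 0.5 kcal/mol that covers eight pairs in ten; the trifluoromethyl member stays the lower member, in the gas phase and in the conductor-like model of toluene.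

How often such an estimate holds was counted on some computed cases of the class; for further cases it may hold less often.

The def2-SVP basis is too small for the bonds of oxidised sulfur. On the same geometries the more reliable ωB97M-V/def2-TZVP gives gas-phase reaction energies of -38.5 kcal/mol for the 3-pyridyl member and -38.6 kcal/mol for the trifluoromethyl member. By those values the two reaction energies are too close to rank. In toluene, by the same solvent shifts as above, they become -36.9 kcal/mol for the 3-pyridyl member and -36.8 kcal/mol for the trifluoromethyl member, so there the two reaction energies are too close to rank.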